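In `FC(F)(F)[C:7]#[N+:5][S-:8].C/[CH:4]=[N:3]/c1ccccc1>>C[C@@H:4]1[C:7](C(F)(F)F)=[N:5][S:8][N:3]1c1ccccc1`, a trifluoromethyl group sits on C7 of the first partner, while the second partner carries a methyl group and a hydrogen on C4 and a phenyl group on N3. The step drawn here, read from left to right, is a 1,3-dipolar cycloaddition of a nitrile sulfide to an imine. This way round is one of two ways in which these two partners could add; calculation alone does not settle which way such partners take in an experiment. The left side holds two molecules. The nitrile sulfide `FC(F)(F)[C:7]#[N+:5][S-:8]` is drawn as an open chain: C7 is triply bonded to N5, and S8 stands at the end of the chain on N5. N5 carries a formal positive charge and S8 a formal negative charge. The imine `C/[CH:4]=[N:3]/c1ccccc1` has a C4-N3 double bond, drawn with the methyl group and the phenyl group on opposite sides of it. The right side holds one molecule, `C[C@@H:4]1[C:7](C(F)(F)F)=[N:5][S:8][N:3]1c1ccccc1`, with a five-membered ring that contains one sulfur atom, two nitrogen atoms and two carbon atoms, and it bears no formal charge. Two bonds are new on the product side: C7-C4 forms between the two carbon ends of the partners, and S8-N3 forms between the sulfur end of the nitrile sulfide and the imine nitrogen. No drawn bond is gone entirely. C7-N5 is drawn as a double bond in the product, and C4-N3 drops to a single bond. C4 is drawn as a stereocentre with one defined configuration in the product. N3 has three single bonds in the product, one of them to the phenyl group. All energies are electronic energies in the gas phase; one set of geometries, optimised at B3LYP-D3(BJ)/def2-SVP, serves both levels; each reaction energy is taken between the separate, relaxed molecules of the two sides. This step's reaction energy is -35.8 kcal/mol at B3LYP-D3(BJ)/def2-SVP and -45.4 kcal/mol at ωB97M-V/def2-TZVP: the reaction energy shifts by -9.6 kcal/mol. Over 69 counted steps of this class, shifts run from -6.8 kcal/mol to -4.4 kcal/mol in eight cases of ten, with a median of -5.4 kcal/mol; this step is not among those counted; it lies under that span. With a further step of this class in hand, the class's rule gives its reaction energy at ωB97M-V/def2-TZVP as the one at B3LYP-D3(BJ)/def2-SVP less 5.4 kcal/mol, allowing 1.4 kcal/mol (how far the span above reaches from its median); that margin is on the change of level alone. On this step: -35.8 kcal/mol less 5.4 kcal/mol gives -41.2 kcal/mol; at ωB97M-V/def2-TZVP the calculation gives -45.4 kcal/mol, 4.2 kcal/mol away, outside the margin.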